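Bonds first, straight off the step: `[Rh+2:2]<-1<-2<-3<-4(<-[cH]5[cH-]1[cH]4[cH]2[cH]35)([O:3]C(C)=[O:5])<-[n:1]1c(c2c(cccc2)nc1C(Cl)(Cl)Cl)-c1cccc[cH:4]1>>[Rh+2:2]<-1<-2<-3<-4<-5([c:4]6c(-c7c8c(cccc8)nc(C(Cl)(Cl)Cl)[n:1]75)cccc6)(<-[cH]5[cH-]1[cH]4[cH]2[cH]35)<-[O:3]=C(C)[OH:5]`. In the drawing Rh2-C4 and H4-O5 form while C4-H4 breaks. The change drawn is a metalation of an aromatic carbon by rhodium, with the proton passed to a bound carboxylate. Now for what sits on the metal. The ligands of Rh2 at the start include cyclopentadienyl and acetate, and N1 of the quinazoline is bound there too. The trichloromethyl group is on the carbon beside N1, and the aryl ring holding C4 and H4 is on the other carbon beside N1. O3 ties the acetate to Rh2, while O5 stays free. It is not drawn, but at the start C4 is in contact with Rh2. The complex holds one positive charge in all, and the counterion was left out. Both geometries and energies are those of a neural network potential named OrbMol v2.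

The forecaster saw the kind of step, the drawing and a short note on the start, and no number. It reasoned that the unsubstituted cyclopentadienyl ring left rhodium electrophilic in a crowded cation, which favoured the side-on contact at C4 and acidified H4. With the free oxygen O5 already near H4, the start looked well organised, and it forecast a low barrier for a concerted, internally assisted proton transfer. It judged that the trichloromethyl group beside N1 pressed on the metal and the acetate but crowded the saddle point as well, while its electron withdrawal made N1 a weaker donor and helped a little. It also reckoned that closing the metallacycle forced the aryl ring towards the plane of the quinazoline, and that this strain offset part of the gain from the strong Rh2-C4 bond. Trading a carboxylate-metal bond for an aryl-metal bond plus a neutral acid donor in a gas-phase cation looked roughly thermoneutral, and it committed to a slightly downhill step with acetic acid still held through its carbonyl oxygen. It pictured a fairly central saddle point, with Rh2-C4 almost fully formed and C4-H4 clearly stretched.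

OrbMol v2 imitates ωB97M-V/def2-TZVPD; a small network taught at this level on similar steps corrected the electronic energies. On to the energies. Energies are gas-phase electronic energy, counted from the starting form. The step climbs over an 11.2 kcal/mol barrier. One starting conformer underlies the barrier. The guess for the barrier, 9.0 kcal/mol, turned out 2.2 kcal/mol too low. The barrier counts from the form with one free carboxylate arm, not from the chelate. Counted from the start, the final form is 6.5 kcal/mol lower, which leaves a barrier of 17.7 kcal/mol for the way back. On the end minus the start the forecaster named -1.0 kcal/mol, which is 5.5 kcal/mol too high. Zero-point energy is not part of the electronic energies, while a hydrogen moves in this step.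

Now the geometry, starting with the new bond to the metal. Rh2-C4 passes from 2.56 Å through 2.21 Å at the top of the barrier to 2.01 Å. For Rh2-C4 in the transition state the forecast was 2.20 Å, 0.01 Å too short. The breaking bond comes next. C4-H4 is 1.08 Å in the starting form and 1.29 Å at the top of the barrier. The guess for C4-H4 in the transition structure, 1.33 Å, was 0.04 Å too long. The proton lands on O5, the oxygen that was free at the start. H4-O5 is 1.34 Å at the top of the barrier and 0.98 Å in the final form. The angle C4-H4-O5 measures 168° at the top of the barrier. The other contacts on the metal deserve a line in the notes. Rh2-O3 is 2.03 Å in the starting form, 2.07 Å at the top of the barrier and 2.14 Å in the final form. Rh2-N1 is 2.22 Å at the top of the barrier, against 2.17 Å in the starting form and 2.24 Å in the final form. The angle O3-Rh2-C4 is 97° at the top of the barrier. At the top of the barrier the angle N1-Rh2-C4 is 79°, in the final form 79°. In the final form, O3 stays on Rh2 as the carbonyl oxygen of acetic acid, and N1 and C4 complete a metallacycle around the metal. Only this step of the cycle was calculated.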